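In `FC[C:3]#[CH:1]` the terminal alkyne carbon C1 carries one hydrogen, and its neighbour C3 carries the fluoromethyl group. In `C[S:9][OH:2]` the sulfur S9 carries a methyl group and the oxygen O2, and O2 carries the hydrogen H2. The reaction as drawn is `FC[C:3]#[CH:1].C[S:9][OH:2]>>C[S@:9](/[CH:1]=[CH:3]/CF)=[O:2]`. The step drawn here, read from left to right, is a syn addition of a sulfenic acid to an alkyne over five centres, giving the vinyl sulfoxide. Reading across the arrow, C1-S9 forms at the terminal carbon, C3-H2 forms at the carbon with the fluoromethyl group, and O2-H2 breaks. Sulfur keeps its methyl group and O2, which is the sulfoxide oxygen in the product. C3-C1 is drawn triple on the left and double on the right, and S9-O2 goes from single to double.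

The saddle point and the minima on both sides were optimised at B3LYP-D3(BJ)/def2-SVP, and every other level is a single point on those geometries. How high is the saddle point above the separated molecules, and how far does that height differ from one level to the next? What reaction energy belongs to each level?

The setting, unless another is named: electronic energy, B3LYP-D3(BJ)/def2-SVP, the gas phase, with a barrier measured from the separated molecules. The shifts come before the barriers themselves. A change of basis set alone comes first: going from B3LYP-D3(BJ)/def2-SVP to B3LYP-D3(BJ)/6-31G(d)//B3LYP-D3(BJ)/def2-SVP, in electronic energy in the gas phase, moves the barrier, counted from the separated molecules, by 0.5 kcal/mol: the two values count as about the same. Next, going from B3LYP-D3(BJ)/def2-SVP to PBE0-D3(BJ)/def2-TZVP//B3LYP-D3(BJ)/def2-SVP, in electronic energy in the gas phase, lowers the barrier, counted from the separated molecules, by 2.1 kcal/mol. A further functional enters with the third comparison: going from B3LYP-D3(BJ)/def2-SVP to M06-2X/6-311+G(d,p)//B3LYP-D3(BJ)/def2-SVP, in electronic energy in the gas phase, raises the barrier, counted from the separated molecules, by 7.5 kcal/mol. Two levels remain, with one functional and two basis sets. For the first of them, going from B3LYP-D3(BJ)/def2-SVP to ωB97X-D/6-311+G(d,p)//B3LYP-D3(BJ)/def2-SVP, in electronic energy in the gas phase, raises the barrier, counted from the separated molecules, by 7.7 kcal/mol. For the second, going from B3LYP-D3(BJ)/def2-SVP to ωB97X-D/def2-TZVP//B3LYP-D3(BJ)/def2-SVP, in electronic energy in the gas phase, raises the barrier, counted from the separated molecules, by 5.2 kcal/mol.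

The barriers themselves begin with a 5.8 kcal/mol barrier above the separated molecules, in electronic energy at B3LYP-D3(BJ)/def2-SVP in the gas phase. In the same order of levels, the calculation gives a 6.3 kcal/mol barrier above the separated molecules, in electronic energy at B3LYP-D3(BJ)/6-31G(d)//B3LYP-D3(BJ)/def2-SVP in the gas phase. Then comes a 3.7 kcal/mol barrier above the separated molecules, in electronic energy at PBE0-D3(BJ)/def2-TZVP//B3LYP-D3(BJ)/def2-SVP in the gas phase. The third comparison has a 13.3 kcal/mol barrier above the separated molecules, in electronic energy at M06-2X/6-311+G(d,p)//B3LYP-D3(BJ)/def2-SVP in the gas phase. The final two values are a 13.5 kcal/mol barrier above the separated molecules, in electronic energy at ωB97X-D/6-311+G(d,p)//B3LYP-D3(BJ)/def2-SVP in the gas phase and an 11.0 kcal/mol barrier above the separated molecules, in electronic energy at ωB97X-D/def2-TZVP//B3LYP-D3(BJ)/def2-SVP in the gas phase.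

Now the reaction energies, in the same order. The step begins here with a -29.3 kcal/mol reaction energy between the separate, relaxed molecules of the two sides, in electronic energy at B3LYP-D3(BJ)/def2-SVP in the gas phase. Next stands a -34.3 kcal/mol reaction energy between the separate, relaxed molecules of the two sides, in electronic energy at B3LYP-D3(BJ)/6-31G(d)//B3LYP-D3(BJ)/def2-SVP in the gas phase. Then comes a -40.9 kcal/mol reaction energy between the separate, relaxed molecules of the two sides, in electronic energy at PBE0-D3(BJ)/def2-TZVP//B3LYP-D3(BJ)/def2-SVP in the gas phase. The third comparison has a -23.6 kcal/mol reaction energy between the separate, relaxed molecules of the two sides, in electronic energy at M06-2X/6-311+G(d,p)//B3LYP-D3(BJ)/def2-SVP in the gas phase. The final two values are a -26.7 kcal/mol reaction energy between the separate, relaxed molecules of the two sides, in electronic energy at ωB97X-D/6-311+G(d,p)//B3LYP-D3(BJ)/def2-SVP in the gas phase and a -35.7 kcal/mol reaction energy between the separate, relaxed molecules of the two sides, in electronic energy at ωB97X-D/def2-TZVP//B3LYP-D3(BJ)/def2-SVP in the gas phase.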